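Student: If I quote a barrier for this azide and alkyne closing to a triazole, how far does the number depend on the level behind it?

Start with the drawn structures. The azide `N#CC[N:8]=[N+:6]=[N-:9]` carries a methylene group on N8, and that methylene bears a cyano group. N6 is the middle nitrogen with the formal positive charge, and N9 is the terminal nitrogen with the formal negative charge. The alkyne `CCO[C:3]#[CH:2]` has an ethoxy group on C3 and a hydrogen on C2. In the product `CCO[c:3]1[n:9][n:6][n:8](CC#N)[cH:2]1` the substituted nitrogen is joined to the carbon that bears hydrogen, and the terminal nitrogen to the carbon that bears the ethoxy group. N8-C2 forms and N9-C3 forms, so a five-membered ring of three nitrogens and two carbons closes.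

The saddle point and the minima on both sides were optimised at B3LYP-D3(BJ)/def2-SVP; every other level is a single point on those geometries. What does each of the other levels do to the barrier, and which way? One convention comes before any energy: what follows is electronic energy at B3LYP-D3(BJ)/def2-SVP in the gas phase wherever nothing else is named, with each barrier counted from the separated molecules.

Take the shifts in turn, keeping the same family and changing the basis set to begin with. For the other double-zeta basis, going from B3LYP-D3(BJ)/def2-SVP to B3LYP-D3(BJ)/6-31G(d)//B3LYP-D3(BJ)/def2-SVP, in electronic energy in the gas phase, lowers the barrier, counted from the separated molecules, by 1.3 kcal/mol. With the triple-zeta basis, going from B3LYP-D3(BJ)/def2-SVP to B3LYP-D3(BJ)/def2-TZVP//B3LYP-D3(BJ)/def2-SVP, in electronic energy in the gas phase, raises the barrier, counted from the separated molecules, by 4.0 kcal/mol. Next in line, going from B3LYP-D3(BJ)/def2-SVP to PBE0-D3(BJ)/def2-TZVP//B3LYP-D3(BJ)/def2-SVP, in electronic energy in the gas phase, raises the barrier, counted from the separated molecules, by 3.9 kcal/mol. Then come the two range-separated levels: going from B3LYP-D3(BJ)/def2-SVP to ωB97M-V/def2-TZVP//B3LYP-D3(BJ)/def2-SVP, in electronic energy in the gas phase, raises the barrier, counted from the separated molecules, by 6.6 kcal/mol, and going from B3LYP-D3(BJ)/def2-SVP to ωB97X-D/6-311+G(d,p)//B3LYP-D3(BJ)/def2-SVP, in electronic energy in the gas phase, raises the barrier, counted from the separated molecules, by 6.4 kcal/mol.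

How high, then, does the saddle point stand at each of these levels? In the same order, on the geometries optimised at B3LYP-D3(BJ)/def2-SVP, the saddle point's and those of the minima on both sides, the barrier in electronic energy above the separated molecules in the gas phase comes to 14.3 kcal/mol at B3LYP-D3(BJ)/def2-SVP, 13.0 kcal/mol at B3LYP-D3(BJ)/6-31G(d), 18.3 kcal/mol at B3LYP-D3(BJ)/def2-TZVP, 18.2 kcal/mol at PBE0-D3(BJ)/def2-TZVP, 20.9 kcal/mol at ωB97M-V/def2-TZVP and 20.7 kcal/mol at ωB97X-D/6-311+G(d,p).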